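`[H]/N=C(/N)[C:2](C)([CH3:1])[CH2:7][O:6]C`

Start from the drawing: C2 is a quaternary carbon holding the amidine carbon, which carries an imine nitrogen and an amino nitrogen, plus an unlabelled methyl group, the methyl carbon C1 and the methylene carbon C7, and C7 carries the ether oxygen O6, whose other partner is a second unlabelled methyl group: `[H]/N=C(/N)[C:2](C)([CH3:1])[CH2:7][O:6]C>>[H]/N=C(/N)[C:2](C)=[CH2:7].C[O:6][CH3:1]`. A carbon-oxygen bond forms, a carbon-carbon bond breaks, a carbon-oxygen bond breaks and a carbon-carbon single bond becomes a double bond: this step and the other members of its class, steps that start from one molecule, taken from two public data sets and computed anew, share this pattern of bonds. The sorting looks at the changing bonds and at which of them share an atom, at nothing beyond in the molecule; the members hold up to 10 non-hydrogen atoms. The reactant is a single open-chain ether, and two molecules come out of it. C1 starts as a methyl group on C2 and ends as a methyl group on O6: C1-C2 breaks and C1-O6 forms. In the same step O6-C7 breaks. At the saddle point C1, C2, C7 and O6 stand as a ring of four atoms. C2-C7 rises to a double bond, giving an alkene with a methylene end at C7, and C2 now bears the amidine carbon and the unlabelled methyl group. The other product is dimethyl ether, its oxygen O6 bearing C1 and the methyl group it had from the start. The two barriers told here count from the minimum at the reactant end of the path; in this class one molecule passes through the saddle point; all at B3LYP-D3(BJ)/def2-SVP in the gas phase, the geometries and harmonic frequencies too. Zero-point energy is what a molecule's vibrations keep at absolute zero; a barrier takes in its change from starting point to saddle point. This step's barrier is 95.2 kcal/mol in electronic energy and 91.2 kcal/mol with zero-point energy: a correction of -4.0 kcal/mol. 325 steps of the class are counted: their median correction is -3.1 kcal/mol, and four of five run from -4.3 kcal/mol to -2.0 kcal/mol; this step's correction lies inside that range. On a further step of the class take 3.1 kcal/mol off the electronic barrier and keep a margin of 1.2 kcal/mol: that held in at least four of five counted steps. Here: 95.2 kcal/mol less 3.1 kcal/mol leaves 92.1 kcal/mol, against 91.2 kcal/mol computed: 0.9 kcal/mol apart, inside the margin.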